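On the left of `CS(=O)(=O)[N:3]=[N+:9]=[N-:8].CC(C)(C)OC[C:5]#[CH:1]>>CC(C)(C)OC[c:5]1[n:8][n:9][n:3](S(C)(=O)=O)[cH:1]1`, N3 of the azide carries a methanesulfonyl group, while the alkyne has a hydrogen on C1 and, on C5, a methylene group bound to the oxygen of a tert-butyl ether. Two bonds form, N3-C1 and N8-C5. The ring of the product has five atoms. As drawn, from left to right, this step is a 1,3-dipolar cycloaddition of an azide to an alkyne.

The forecaster reasoned that the sulfonyl group would make the azide a better acceptor toward the filled orbital of the alkyne. That effect should bring the barrier below that of a plain alkyl azide. The ether oxygen should activate the alkyne mildly, and the pairing of the sulfonyl-bearing nitrogen with the unsubstituted carbon should add little cost. The forecaster expected a strongly exothermic step. Trading the triple bond and the cumulated azide for the new ring should provide the main drive, and bond formation and dispersion should add to it.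

For the calculation, energies are given in electronic energy at ωB97M-V/def2-TZVP//B3LYP-D3(BJ)/def2-SVP in the gas phase, unless something else is named, and a barrier is counted from the separated molecules. The calculation gives an 18.3 kcal/mol barrier in electronic energy above the separated molecules at ωB97M-V/def2-TZVP//B3LYP-D3(BJ)/def2-SVP in the gas phase. On the height of this saddle point, the blind forecast of 21.0 kcal/mol for the barrier in electronic energy above the separated molecules at ωB97M-V/def2-TZVP//B3LYP-D3(BJ)/def2-SVP in the gas phase came out 2.7 kcal/mol too high.

Counted from the complex of the two partners the barrier in electronic energy at B3LYP-D3(BJ)/def2-SVP in the gas phase is 11.7 kcal/mol higher than counted from the separated molecules. Keep basis-set superposition in mind: with a double-zeta basis, partners that sit close use each other's basis functions, so the complex and the saddle point both come out a few kcal/mol too low relative to the separated molecules. The saddle point is the same in both counts, and the zero alone has moved. That saddle point carries a 25.7 kcal/mol barrier in electronic energy above the complex of the two partners at ωB97M-V/def2-TZVP//B3LYP-D3(BJ)/def2-SVP in the gas phase.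

The geometries can also stay fixed while the method changes. With the saddle point and the minima on both sides kept as optimised at B3LYP-D3(BJ)/def2-SVP, the barrier in electronic energy above the separated molecules in the gas phase comes to 12.3 kcal/mol at B3LYP-D3(BJ)/def2-SVP, 16.0 kcal/mol at B3LYP-D3(BJ)/def2-TZVP, 21.1 kcal/mol at M06-2X/def2-TZVP, 20.5 kcal/mol at ωB97X-D/def2-TZVP and 18.3 kcal/mol at ωB97M-V/def2-TZVP. The first shift keeps the functional: set against B3LYP-D3(BJ)/def2-SVP, B3LYP-D3(BJ)/def2-TZVP//B3LYP-D3(BJ)/def2-SVP raises the barrier, counted from the separated molecules, by 3.7 kcal/mol, both in electronic energy in the gas phase. Two further shifts change the functional as well: set against B3LYP-D3(BJ)/def2-SVP, M06-2X/def2-TZVP//B3LYP-D3(BJ)/def2-SVP raises the barrier, counted from the separated molecules, by 8.8 kcal/mol, both in electronic energy in the gas phase, and set against B3LYP-D3(BJ)/def2-SVP, ωB97X-D/def2-TZVP//B3LYP-D3(BJ)/def2-SVP raises the barrier, counted from the separated molecules, by 8.2 kcal/mol, both in electronic energy in the gas phase. Two continuum media close the comparison: going from the gas phase to a conductor-like polarizable continuum model of acetonitrile at B3LYP-D3(BJ)/def2-SVP, in electronic energy, raises the barrier, counted from the separated molecules, by 2.8 kcal/mol, and going from the gas phase to a conductor-like polarizable continuum model of toluene at B3LYP-D3(BJ)/def2-SVP, in electronic energy, raises the barrier, counted from the separated molecules, by 1.6 kcal/mol.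

The step ends in the ring. The path has a -61.0 kcal/mol reaction energy in electronic energy between the minima at the two ends of the path at ωB97M-V/def2-TZVP//B3LYP-D3(BJ)/def2-SVP in the gas phase. It also has a -58.7 kcal/mol reaction energy in electronic energy between the minima at the two ends of the path at B3LYP-D3(BJ)/def2-SVP in the gas phase. The step has a -68.4 kcal/mol reaction energy in electronic energy between the separate, relaxed molecules of the two sides at ωB97M-V/def2-TZVP//B3LYP-D3(BJ)/def2-SVP in the gas phase. The blind forecast of -52.0 kcal/mol for the reaction energy in electronic energy between the separate, relaxed molecules of the two sides at ωB97M-V/def2-TZVP//B3LYP-D3(BJ)/def2-SVP in the gas phase came out 16.4 kcal/mol too high.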